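`C[c:9]1[n:7][n:1](-c2ccc(Cl)cc2)[c:5](=O)[o:2]1>>C[C:9]#[N+:7][N-:1]c1ccc(Cl)cc1.O=[C:5]=[O:2]`

`C[Si](C)(C)C[n:1]1[n:7][c:9](C)[o:2][c:5]1=O>>C[Si](C)(C)C[N-:1][N+:7]#[C:9]C.O=[C:5]=[O:2]`

One class holds both reactions shown: taken from left to right as drawn, either one is a loss of carbon dioxide from a 1,3,4-oxadiazol-2(3H)-one to a nitrile imine.

The single change between the two structures is the group on N1: the 4-chlorophenyl member has a 4-chlorophenyl ring there, the (trimethylsilyl)methyl member a (trimethylsilyl)methyl group. In each member the left-hand side is one molecule, a five-membered ring of N1, N7, C9, O2 and C5, with a carbonyl oxygen on C5. The right-hand side is two molecules: carbon dioxide, built from C5, O2 and the carbonyl oxygen, and an open chain of C9, N7 and N1. Two ring bonds are gone, C9-O2 and N1-C5, and no new link between atoms appears. C9-N7 is drawn on the right-hand side as a triple bond and C5-O2 as a double bond, with a formal positive charge on N7 and a formal negative charge on N1. The changed group sits directly on N1, one of the atoms whose bonds change, on both sides: N1 is the ring nitrogen between N7 and C5 on the left and the end of the chain on the right. In the 4-chlorophenyl member a ring carbon is bonded to N1, with the chlorine para to that carbon. In the (trimethylsilyl)methyl member a methylene carbon is bonded to N1, and the silicon is bonded to that carbon.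

Both reaction energies are defined alike: the difference between the separate, relaxed molecules of the two sides, with the left-hand side subtracted; reactants and products keep the structures optimised at B3LYP-D3(BJ)/def2-SVP, where their harmonic frequencies are computed as well; the four reaction energies are computed at B3LYP-D3(BJ)/def2-SVP for the gas phase; lower means more negative or less positive, and a lower member is named only where the two differ by more than 1.0 kcal/mol; in the free energies the temperature is 298.15 K and each molecule is an ideal gas at 1 atm; where one molecule becomes two, vibration is traded for the free motion of a further molecule, and the entropy so gained puts the reaction energy in free energy below the electronic one.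

Taken in electronic energy, the reaction energy is 44.4 kcal/mol in the 4-chlorophenyl member's case and 50.4 kcal/mol in the (trimethylsilyl)methyl member's; the 4-chlorophenyl member's reaction energy is the lower of the two, by 6.0 kcal/mol.

The 4-chlorophenyl member's reaction energy in free energy amounts to 28.0 kcal/mol, the (trimethylsilyl)methyl member's to 34.0 kcal/mol, so that the 4-chlorophenyl member lies 6.0 kcal/mol lower.

Subtracting the 4-chlorophenyl member's reaction energy from the (trimethylsilyl)methyl member's gives the energy of a formal exchange: the (trimethylsilyl)methyl member's reaction forwards, the 4-chlorophenyl member's backwards.

The 4-chlorophenyl member's reaction energy shifts by -16.4 kcal/mol between electronic energy and free energy; the (trimethylsilyl)methyl member's shifts by -16.4 kcal/mol: the difference stays at +6.0 kcal/mol, the same to the tenth.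

The count for this class covers 86 pairs built from 41 reactions: a reaction energy shifts by 16.4 kcal/mol in the median, a difference by 0.3 kcal/mol (sizes only); eight in ten differences change by 0.7 kcal/mol at most; for the 49 pairs that can be ranked in electronic energy, the ranking in free energy is the same in 44, reversed in none and too close to call in 5; this pair is part of that count.

If a further pair from the class is to be judged, the difference in free energy can be put equal to the one in electronic energy, a rule that is off by 0.7 kcal/mol or less eight times out of ten; the lower member stays the lower in 44 of 49 pairs that can be ranked; single reaction energies are shifted at least twice as much, 16.4 kcal/mol against 0.3 kcal/mol in the median; the accuracy of the harmonic treatment is not what these counts test.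

The rule holds exactly here: the difference is the same to the tenth at both settings; the ranking is the same both times: the 4-chlorophenyl member lies lower in electronic energy and in free energy.

How often such an estimate holds was counted on some computed cases of the class; for further cases it may hold less often.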